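Take the bonds that have to be made and broken in `COc1cccc([C:8]#[C:5][CH2:4][N+:1](C)(C)[O-:7])c1>>COc1cccc([C:8](=[C:5]=[CH2:4])[O:7][N:1](C)C)c1`: C8-O7 forms and C4-N1 breaks. The step drawn here, read from left to right, is a [2,3] shift of propargylamine N-oxides to O-allenyl hydroxylamines. What is the molecule on the left? It is an amine oxide: N1 carries two methyl groups, the methylene carbon C4 and O7, with a formal positive charge on N1 and a formal negative charge on O7. What hangs on C4? C4 is joined to C5, and C5 is joined by a triple bond to C8, which stands on a benzene ring. That ring bears a methoxy group meta to the ring carbon attached to C8. Where do the two reacting ends lie? You can trace a chain of five atoms, O7, N1, C4, C5, C8, with O7 at one end and C8 at the other. Now the molecule on the right. O7 links C8 to N1, and N1 is a neutral nitrogen bearing its two methyl groups. What has become of the three carbons? C4, C5 and C8 make an allene with C5 at its centre: C5-C4 rises to a double bond, and C8-C5, a triple bond on the left, is a double bond on the right. C4 is a terminal methylene carbon there, and C8 bears the ring and O7. A barrier is counted from the reactant at its lowest located minimum; every barrier here is an electronic energy at B3LYP-D3(BJ)/def2-SVP; a solvent model enters by single points alone, on the geometries optimised in the gas phase. This step's barrier stands at 12.8 kcal/mol in the gas phase and at 15.3 kcal/mol in a conductor-like polarizable continuum model of toluene, and the shift is +2.5 kcal/mol. With 36 steps of this class counted, the same change of medium shifts the barrier by +1.6 kcal/mol in the median, and by +1.1 kcal/mol to +2.5 kcal/mol in eight of ten; this step is one of the counted; it lies at the upper edge of that span. Should a further step of the class come up, to get the barrier in the conductor-like model of toluene, add 1.6 kcal/mol to the one in the gas phase; the margin that goes with the estimate is 0.9 kcal/mol, the farthest that the span runs from its median; what the margin covers is the shift's spread among the counted steps, not a model's error; at 0.9 kcal/mol the margin is over half of the median's 1.6 kcal/mol: the rule says which way the barrier shifts rather than how far. On the present step 12.8 kcal/mol plus 1.6 kcal/mol comes out at 14.4 kcal/mol; computed in the conductor-like model of toluene, the barrier is 15.3 kcal/mol; the gap, 0.9 kcal/mol, lies inside the margin; without the 1.6 kcal/mol of the rule the gap is 2.5 kcal/mol. With the geometries unchanged, a better level, ωB97M-V/def2-TZVP, gives this step a gas-phase barrier of 22.8 kcal/mol.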